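Question: for the step `[H]/[N:7]=[CH:4]/O.C=C/[C:5](=[N:8]/[H])[CH3:1]>>C=C[C:5]#[N:8].O[CH:4]([NH2:7])[CH3:1]`, how high is the barrier, and which of the two forming bonds, N7-H8 or C4-C1, is further along at the transition state? The RGD1 data set reports no path followed from this saddle point at a DFT level; it assigned the saddle point to this reaction with a trained classifier. The saddle point and the energies are the set's: electronic energies at B3LYP-D3/TZVP in the gas phase, each side as the set optimised it, each molecule on its own. Ours, at B3LYP-D3(BJ)/def2-SVP on the set's geometries, are the bond orders (Wiberg, IAO basis) and the IAO charges.

Solution. Read the drawn structures side by side. In the reactant `[H]/[N:8]=[C:5](\[CH3:1])C=C` the methyl carbon C1 is bonded to the imine carbon C5, and H8 is bonded to N8. In the products C1 is bonded to C4 and the former H8 to N7. So C4-C1 forms, N7-H8 forms, C1-C5 breaks and H8-N8 breaks. C5-N8 is drawn double in the reactant and triple in `C=C[C:5]#[N:8]`. C4-N7 drops to a single bond in `[CH3:1][CH:4]([NH2:7])O`. The reacting atoms C1, C5, N8, H8, N7 and C4 form a ring of six atoms at the transition state.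

The forecaster reasoned that the hydrogen transfer between the two nitrogens would cost little and that the methyl transfer would be the expensive part. It reasoned that a methyl carbon between two carbons would have both partial bonds long and weak, with nothing on carbon to stabilise a bridging position. The forecaster thought that the hydroxyl group would make C4 a poorer acceptor, and that the vinyl group would help mainly in the product. A barrier above that of hydrogen shifts was therefore expected. The forecaster expected C1-C5 to be stretched and C4-C1 to be somewhat longer than it.

For the height, the calculation gives a 66.6 kcal/mol barrier above the separate reactants. The blind forecast of 55.0 kcal/mol for the barrier was 11.6 kcal/mol too low. The balance between the two sides is a reaction energy that comes to -5.1 kcal/mol. The way back has a reverse barrier of 71.7 kcal/mol above the separate products.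

Now the methyl carbon and its two partners. The optimised saddle point has C4-C1 measuring 2.39 Å at the transition state and C1-C5 measuring 2.15 Å. On the forming bond: the forecast of 2.26 Å for C4-C1 was 0.13 Å too short, which counts as a hit. The forecast of 2.18 Å for C1-C5 was 0.03 Å too long, which counts as a hit.

What remains is how far the two forming bonds have come. In shares of the change, N7-H8 has made 76% of its change in bond order, and C4-C1 has made 31% of its change in bond order. At the transition state, N7-H8 is further along than C4-C1.

Answer: a barrier of 66.6 kcal/mol above the separate reactants at B3LYP-D3/TZVP; N7-H8 further along than C4-C1 at the transition state.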